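Two routes start from the same pair of molecules, so the sceptic's task is to ask what can tell them apart at all. The allyl boronate `C1CO[B:3]([CH2:2][CH:1]=[CH2:8])O1` meets formaldehyde `[CH2:4]=[O:7]`, and both routes end at `C1CO[B:3]([O:7][CH2:4][CH2:8][CH:1]=[CH2:2])O1`. The whole change reads `C1CO[B:3]([CH2:2][CH:1]=[CH2:8])O1.[CH2:4]=[O:7]>>C1CO[B:3]([O:7][CH2:4][CH2:8][CH:1]=[CH2:2])O1`. In both routes C8-C4 forms, B3-O7 forms and C2-B3 breaks. Alongside, C1-C2 rises to a double bond, C8-C1 drops to a single bond, and O7-C4 drops to a single bond. The reacting atoms make a ring of six at the transition state in either case. The routes go by the shape of that ring, chair for one and boat for the other.

What then has to be known? How long are the three changing bonds at each saddle point? How far has each come? How high is each barrier from the common zero? And what, among the features of the two saddle points, goes along with the barrier?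

Take the chair geometry to begin with. The optimised structure has 2.44 Å for C8-C4 and 1.65 Å for B3-O7 and 1.67 Å for C2-B3 at the chair transition state. Lengths alone do not say how far a bond has changed, and a yardstick is needed: by bond order is meant the Wiberg bond order in the IAO basis, at B3LYP-D3(BJ)/def2-SVP. On that yardstick, the three forming and breaking bonds have made 29% of their change in bond order on average at the chair transition state. Which of the three carries the change? For the boron-oxygen contact against the carbon-carbon one, B3-O7 is further along than C8-C4 at the chair transition state, and at the chair transition state, B3-O7 is further along than C2-B3. For the remaining pair, at the chair transition state, C8-C4 and C2-B3 are about equally far along. How evenly is the change spread over the ring? The chair saddle point has a synchronicity of 0.66 at the chair transition state.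

Now the boat geometry, with the same questions. Its saddle point shows 2.28 Å for C8-C4 and 1.54 Å for B3-O7 and 1.74 Å for C2-B3 at the boat transition state. In terms of bond order, the three forming and breaking bonds have made 39% of their change in bond order on average. Again the boron-oxygen contact is the one to check: at the boat transition state, C8-C4 is less advanced than B3-O7, and B3-O7 is further along than C2-B3 at the boat transition state. The spread over the ring comes out as a synchronicity of 0.74 at the boat transition state. Where along the way do these saddle points lie? By the calculation, the transition state is early in both paths.

Only now do energies enter, and they need a convention: energies are given in electronic energy at ωB97M-V/def2-TZVP//B3LYP-D3(BJ)/def2-SVP in the gas phase, unless something else is named, and a barrier is counted from the separated molecules. Do the two routes differ in what they release? They share one product, and the computed answer is that the reaction energy in electronic energy between the separate, relaxed molecules of the two sides at ωB97M-V/def2-TZVP//B3LYP-D3(BJ)/def2-SVP in the gas phase on the boat path, -46.6 kcal/mol, and that on the chair path, -46.7 kcal/mol, are about the same. That leaves the barriers themselves. In the calculation, from the boat path to the chair path the barrier in electronic energy above the separated molecules at ωB97M-V/def2-TZVP//B3LYP-D3(BJ)/def2-SVP in the gas phase goes down by 7.6 kcal/mol, from 9.2 kcal/mol to 1.6 kcal/mol. The verdict is then that the chair path is favoured over the boat path, of the paths computed. A sceptic asks whether the order of the two barriers is there at the level of the geometries as well: the barrier in electronic energy above the separated molecules at B3LYP-D3(BJ)/def2-SVP in the gas phase on the boat path, 3.7 kcal/mol, is higher than that on the chair path, -2.8 kcal/mol.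

What sets the two saddle points apart, one bond at a time? For the new carbon-carbon bond, C8-C4 at the boat transition state, 2.28 Å, is shorter than that bond at the chair transition state, 2.44 Å. For the new bond to boron, B3-O7 at the boat transition state, 1.54 Å, is shorter than that bond at the chair transition state, 1.65 Å. For the bond that is given up, C2-B3 at the chair transition state, 1.67 Å, is shorter than that bond at the boat transition state, 1.74 Å. On evenness, the synchronicity at the chair transition state, 0.66, is smaller than that at the boat transition state, 0.74. On overall progress, the mean share of their change in bond order that the three forming and breaking bonds have made at the boat transition state, 39%, is larger than that at the chair transition state, 29%. Does the mean progress of the bonds go along with the barrier here?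

In this pair the lower barrier in electronic energy above the separated molecules at ωB97M-V/def2-TZVP//B3LYP-D3(BJ)/def2-SVP in the gas phase goes with the smaller mean share of their change in bond order that the three forming and breaking bonds have made at the transition state.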